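Look at what sits on the reacting atoms in this reaction, and read it as drawn: `[H]/[N:7]=[C:2](\N)[C:8]1(C)N[CH:6]1[CH2:4]N>>C[C:8](N/[CH:6]=[CH:4]/N)=[C:2](N)[NH2:7]`. The steps classed with this one are steps that start from one molecule, taken from a public data set and computed anew; they share one pattern of bonds with it: a hydrogen-nitrogen bond forms, a carbon-carbon bond breaks, a carbon-hydrogen bond breaks, two carbon-carbon single bonds become double bonds and a carbon-nitrogen double bond becomes a single bond. Membership goes by the changing bonds and by which of them share an atom, not by what else the molecule bears; the largest member has 9 non-hydrogen atoms. What is the reactant? C8 and C6 are the two carbons of a three-membered ring, closed by a nitrogen that bears one hydrogen. C8 carries a methyl group and also C2. C2 bears an amino group and is doubly bonded to N7, which holds one hydrogen. C6 has one hydrogen of its own and carries C4, a methylene carbon with an amino group on it. H4 is one of the two hydrogens on C4. Which bonds change? H4 passes from carbon to nitrogen: C4-H4 breaks and N7-H4 forms. In the same step C8-C6 breaks, which opens the ring. C6-C4 rises to a double bond, C2-C8 rises to a double bond, and C2-N7 drops to a single bond. What do the reacting atoms form at the saddle point? N7, C2, C8, C6, C4 and H4 form a ring of six atoms. And what is new in the product? It is an open chain with the nitrogen between C8 and C6, N7 now bears two hydrogens, and C4 has one hydrogen beside its amino group. One level throughout, B3LYP-D3(BJ)/def2-SVP, gas phase, geometries and harmonic frequencies included; in this class one molecule passes through the saddle point; each barrier is taken from the minimum at the reactant end of the path. Zero-point energy is what a molecule's vibrations keep at absolute zero; a barrier takes in its change from starting point to saddle point. With zero-point energy the barrier of this step reads 35.2 kcal/mol, in electronic energy 40.1 kcal/mol: they differ by the correction, -4.9 kcal/mol. Over 33 counted steps of the class: a median correction of -4.7 kcal/mol, -5.4 kcal/mol to -3.7 kcal/mol for four in five; this step's correction lies inside that range. On a further step of the class take 4.7 kcal/mol off the electronic barrier and keep a margin of 1.0 kcal/mol: that held in at least four of five counted steps. On this step the rule predicts 35.4 kcal/mol, the calculation finds 35.2 kcal/mol, 0.2 kcal/mol away, inside the margin.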